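`FC(F)(F)[C:3]#[N+:9][O-:6].COC(=O)[C:7]1=[CH:8]C(=O)C=CC1=O`

Five atoms make up the ring in which the bonds change: C3, N9 and O6 from `FC(F)(F)[C:3]#[N+:9][O-:6]`, and C7 and C8 from `COC(=O)[C:7]1=[CH:8]C(=O)C=CC1=O`. On the one side, C3 carries the trifluoromethyl group and is triply bonded to N9, which bears a formal positive charge; N9 is bonded to O6, which bears a formal negative charge. On the other side, C7 and C8 are joined by a double bond within a six-membered ring that also holds two carbonyl groups. C7 carries the ester group, and C8 carries a hydrogen.

As drawn, from left to right, this step is a 1,3-dipolar cycloaddition of a nitrile oxide to an alkene.

The product `COC(=O)[C@@:7]12C(=O)C=CC(=O)[C@@H:8]1[C:3](C(F)(F)F)=[N:9][O:6]2` shows what has to happen. C3-C8 forms and O6-C7 forms, so the five atoms close into a new ring that shares C7 and C8 with the six-membered one. Of the two ends of the double bond, C7 with its ester group takes O6, and C8 with its hydrogen takes C3. C8-C7 drops to a single bond. C3-N9, a triple bond as drawn in the reactant, stands as a double bond in the product. The trifluoromethyl group stays on C3 and the ester group on C7, and the second double bond of the six-membered ring and both carbonyl groups stay as drawn.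

Where on the path does the transition state lie, and how high does it stand? Unless something else is named, an energy here is an electronic energy at B3LYP-D3(BJ)/def2-SVP in the gas phase, and a barrier is counted from the complex of the two partners. The charges are IAO charges and the bond orders are of Wiberg's kind, in the IAO basis. What there is to look at in the molecule are the two gaps in the ring of five atoms, C3 to C8 and O6 to C7. The transition state comes at 31% of the stretch of the path in which the bonds change. 31% into the stretch of the path in which the bonds change, the electronic energy at B3LYP-D3(BJ)/def2-SVP in the gas phase stands at 10.6 kcal/mol above the complex of the two partners; C3-C8 is 2.10 Å long (bond order 0.34), O6-C7 is 2.42 Å long (0.18). Judged by how far the bond changes have come, the transition state is early. For the height of the step, the calculation arrives at a barrier in electronic energy above the complex of the two partners at B3LYP-D3(BJ)/def2-SVP in the gas phase that comes to 10.6 kcal/mol. Beside it stands a barrier in electronic energy above the complex of the two partners at ωB97M-V/def2-TZVP//B3LYP-D3(BJ)/def2-SVP in the gas phase that comes to 13.6 kcal/mol.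

The next question concerns C3-C8 and O6-C7: do they change together, or one after the other? Along the path the bonds change in one stage. Along the path O6-C7 lags behind C3-C8. C3-C8 is half changed at 40% of the stretch of the path in which the bonds change, and O6-C7 is half changed at 63% of that stretch.

The same two bonds are the ones to look at on the product side of the transition state. 98% into the stretch of the path in which the bonds change, the electronic energy at B3LYP-D3(BJ)/def2-SVP in the gas phase stands at 24.0 kcal/mol below the complex of the two partners; C3-C8 is 1.53 Å long (bond order 0.95), O6-C7 is 1.59 Å long (0.81). At 98% of that stretch the path is not yet at its end: the energy there lies 7.3 kcal/mol above the minimum at the product end of the path. The whole path carries a -31.3 kcal/mol reaction energy in electronic energy between the minima at the two ends of the path at B3LYP-D3(BJ)/def2-SVP in the gas phase. With the geometries unchanged, a better level, ωB97M-V/def2-TZVP, gives this step a reaction energy of -42.1 kcal/mol.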